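Start with what hangs on the reacting atoms. In the diazo compound `COC(=O)[C:7](C#N)=[N+:8]=[N-:4]`, C7 is the diazo carbon, and besides its nitrogen it carries a methyl ester group and a cyano group. It has no hydrogen. N8 is the central nitrogen, bonded to C7, and it bears the formal positive charge as drawn. N4 is the terminal nitrogen and bears the formal negative charge. In the alkyne `C[C:1]#[C:9]C=O`, the triple bond runs between C1 and C9. C1 carries a methyl group and C9 carries a formyl group, so this partner is an aldehyde with its triple bond right next to the carbonyl carbon. The two alkyne carbons differ at a glance: one has the methyl group, the other the aldehyde.

Written out, the whole change is `COC(=O)[C:7](C#N)=[N+:8]=[N-:4].C[C:1]#[C:9]C=O>>COC(=O)[C@:7]1(C#N)[N:8]=[N:4][C:9](C=O)=[C:1]1C`. As drawn, from left to right, this step is a 1,3-dipolar cycloaddition of a diazo compound to an alkyne.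

Two bonds form. C7-C1 is a new bond between the diazo carbon and the methyl-bearing alkyne carbon, and N4-C9 is a new bond between the terminal nitrogen and the formyl-bearing alkyne carbon. Every atom of both partners ends up in the product `COC(=O)[C@:7]1(C#N)[N:8]=[N:4][C:9](C=O)=[C:1]1C`. C7-N8 drops to a single bond, and C1-C9 drops from a triple to a double bond. N8-N4 is drawn as a double bond on both sides of the arrow, and the formal charges on the two nitrogens are gone in the product.

The product has one ring, made of three carbons and two nitrogens. Walking round it, you pass C7, N8, N4, C9 and C1, then return to C7. C7 is now a ring carbon with four different neighbours: the ester group, the cyano group, N8 and C1. It is drawn with a defined configuration. The methyl group stays on C1 and the formyl group stays on C9, and these two carbons share the ring double bond. So the carbon with the ester and cyano groups stands next to the methyl-bearing carbon, and the formyl-bearing carbon stands next to N4.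

At the saddle point the reacting atoms C7, C1, C9, N4 and N8 form a ring of five atoms. The two distances to watch there are C7-C1 and N4-C9. How far have these two bonds come at that point, and where does this step stand among its kind?

Energies are electronic, at B3LYP-D3(BJ)/def2-SVP in the gas phase, counted from the complex of the two partners; how far a bond has come means the share made of its change in Wiberg bond order between the path's two ends. 26.0 kcal/mol up to the saddle point, -30.9 kcal/mol from end to end of the path. The saddle point in numbers: C7-C1 2.19 Å (bond order 0.33) and N4-C9 2.19 Å (bond order 0.31). There the two forming bonds have come 31% of their way on the mean; in its class, 233 steps computed alike, the median is 27% and eight of ten lie between 23% and 30%: this step lies at the upper edge of that span, within a point of its end. Of these steps the half with a reaction energy of -44.0 kcal/mol or under has its saddle points at a median of 25%, the other half at 28%: in this class the bonds have come less far at the saddle points of the more downhill steps; this step is of the less downhill half. Three classes computed alike, in the order of their median reaction energies, each with that median and with the median of how far the bonds have come at its saddle points: this step's class, 233 steps: -44.0 kcal/mol, 27%; a ring closure of an alpha-diazoimine to a 1,2,3-triazole, 54 steps: -22.4 kcal/mol, 20%; a [2+2] cycloreversion of a beta-lactam to an alkene and an isocyanate, 34 steps: +13.8 kcal/mol, 66%. Eight of ten or more of the steps of this step's class keep within 4 points of its median; allow for as much on a next step of the class; less far the more downhill that next step is.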